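What can be read off before any energy is asked for? The first partner is `Fc1ccc([C:7]#[N+:4][O-:2])cc1`, a nitrile oxide. Its carbon C7 carries the fluorinated aryl ring and is drawn with a triple bond to N4, and N4 carries the terminal oxygen O2. As drawn, N4 has a formal positive charge and O2 a formal negative charge. The second partner is `C[C:8]#[C:9]C(F)(F)F`, an alkyne whose two carbons are not alike: C8 bears a methyl group, and C9 bears a trifluoromethyl group. The nitrile oxide offers two ends, C7 and O2, and the alkyne offers two carbons, so the ends can meet those carbons in two ways.

Path 1 is `Fc1ccc([C:7]#[N+:4][O-:2])cc1.C[C:8]#[C:9]C(F)(F)F>>C[c:8]1[c:7](-c2ccc(F)cc2)[n:4][o:2][c:9]1C(F)(F)F`. Here C7-C8 forms and O2-C9 forms. In its product the methyl-bearing carbon stands next to the aryl-bearing carbon, and the trifluoromethyl-bearing carbon is bonded to the ring oxygen. Path 2 is `Fc1ccc([C:7]#[N+:4][O-:2])cc1.C[C:8]#[C:9]C(F)(F)F>>C[c:8]1[o:2][n:4][c:7](-c2ccc(F)cc2)[c:9]1C(F)(F)F`. Here C7-C9 forms and O2-C8 forms. In this product the trifluoromethyl-bearing carbon stands next to the aryl-bearing carbon, and the methyl-bearing carbon is bonded to the ring oxygen. Each path forms two bonds and closes a ring of five atoms: C7, N4, O2 and the two alkyne carbons.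

A drawing leaves the height of each barrier open. What could one expect from the structures alone? The forecaster reasoned that the trifluoromethyl group would shift the alkyne's empty orbital and put its larger lobe on C8. The forecaster reasoned that C9 would be left relatively electron-poor and would suit bonding to the oxygen end, but this is probably mistaken, as a trifluoromethyl group usually leaves the far alkyne carbon, here C8, the more electron-poor one. The forecaster mistook C7 for the nucleophilic end, which in a nitrile oxide is the oxygen. On the forecaster's premises, matching these sites should put C7 on C8 and O2 on C9. The forecaster argued that path 2 would bring the aryl group on C7 up to the trifluoromethyl group on C9. Path 1 would set that aryl group beside the small methyl group. The oxygen end was thought to be the less demanding one. The forecaster reasoned that the two arguments would reinforce each other. The forecaster expected that path 1 would have the lower barrier, and it guessed a value for the gap between the two.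

Barriers are counted from the separated molecules; unless something else is named they are given in electronic energy, in the gas phase, at ωB97M-V/def2-TZVP//B3LYP-D3(BJ)/def2-SVP. On the ordering of the barriers, the blind forecast that path 1 would have the lower barrier does not hold: the barrier in electronic energy above the separated molecules at ωB97M-V/def2-TZVP//B3LYP-D3(BJ)/def2-SVP in the gas phase on path 1, 15.2 kcal/mol, is higher than that on path 2, 11.3 kcal/mol. The blind forecast of 2.5 kcal/mol for the gap by which path 1 would lie below the other, both barriers taken in electronic energy above the separated molecules at ωB97M-V/def2-TZVP//B3LYP-D3(BJ)/def2-SVP in the gas phase, came out 6.4 kcal/mol too large.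

What do the two transition states look like? Here bond orders are Wiberg bond orders in the IAO basis and charges are IAO charges, at B3LYP-D3(BJ)/def2-SVP. At each transition state the reacting atoms form a ring of five atoms. How long are the new contacts? Path 1 has lengths of 2.26 Å for C7-C8 and 2.23 Å for O2-C9 at the transition state of path 1, and C7-C8 and O2-C9 are about equally far along at the transition state of path 1. Path 2 has lengths of 2.27 Å for C7-C9 and 2.26 Å for O2-C8 at the transition state of path 2, and C7-C9 and O2-C8 are about equally far along at the transition state of path 2. Where do these structures stand on the way from the separated molecules to the ring? The transition state is early in both paths.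

One question is still open: how do the two paths compare in the end? Path 2 is favoured over path 1, of the paths computed, and the barrier in electronic energy above the separated molecules at ωB97M-V/def2-TZVP//B3LYP-D3(BJ)/def2-SVP in the gas phase of path 2 lies 3.9 kcal/mol below that of path 1. What about the two products? The reaction energy in electronic energy between the separate, relaxed molecules of the two sides at ωB97M-V/def2-TZVP//B3LYP-D3(BJ)/def2-SVP in the gas phase on path 1, -81.2 kcal/mol, is higher than that on path 2, -87.7 kcal/mol.

Do the charges at the saddle points set the paths apart? Begin with the carbon that carries the aryl ring: the charge on C7 at the transition state of path 1, 0.02 e, and that at the transition state of path 2, 0.04 e, are about the same. The terminal oxygen is the next atom to check, and in the calculation the charge on O2 at the transition state of path 1, -0.29 e, is more positive than that at the transition state of path 2, -0.32 e. The alkyne carbons remain. Path 1 has a charge of -0.02 e on C8 at the transition state of path 1 and a charge of -0.09 e on C9. Path 2 has a charge of 0.07 e on C8 at the transition state of path 2 and a charge of -0.18 e on C9.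

One check is left: the energies from the method behind the geometries. The barrier in electronic energy above the separated molecules at B3LYP-D3(BJ)/def2-SVP in the gas phase on path 2, 7.6 kcal/mol, is lower than that on path 1, 11.9 kcal/mol.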